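Start with what sits on and next to the reacting atoms in `NC1N[CH2:9][C:7]1(O)[OH:6].[CH2:2]=[CH2:5]>>NC(N[CH2:9][CH2:5][CH3:2])[C:7](O)=[O:6]`. C7 carries two hydroxyl groups, one of them O6 with its H6, and C7 is also a ring carbon of the first molecule. C9 is the ring methylene, bonded to C7 and to the ring nitrogen, which bears one hydrogen. The remaining ring carbon stands between that nitrogen and C7 and carries a free amino group. Counting round from C7 gives C9, the nitrogen and the amino-bearing carbon, so the ring has four atoms. The partner is ethylene: C2 and C5 are its two methylene ends, joined by a double bond, with nothing else on them.

A class means here the same pattern of bonds that form, break or change their order, between the same elements; its members are steps of two public data sets, computed anew.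

Now the step. H6 passes from O6 to C2: O6-H6 breaks and C2-H6 forms. C9 passes from C7 to C5: C9-C7 breaks, which opens the drawn ring, and C9-C5 forms. C7-O6 rises to a double bond, and C5-C2 drops to a single bond. Two bonds form and two break, all in the same step. At the saddle point the reacting atoms form a ring of six atoms: H6, O6, C7, C9, C5 and C2.

New in the product are a carboxylic acid group at C7, which keeps its second hydroxyl group and its bond to the amino-bearing carbon, and a propyl chain on the nitrogen, running C9, C5, C2, with C2 now a methyl end that bears the former H6.

On geometries from B3LYP-D3(BJ)/def2-SVP throughout: electronic energies in the gas phase, with barriers from the separated molecules. From M06-2X/def2-TZVP to ωB97M-V/def2-TZVP this step's barrier goes from 64.1 kcal/mol to 65.5 kcal/mol: by +1.4 kcal/mol. Its class, 68 steps computed alike, has a median of -0.3 kcal/mol for that change, with eight of ten from -1.1 kcal/mol to +1.4 kcal/mol: this step lies at the upper edge of that span. A small median move, -0.3 kcal/mol: what counts on a next step of this class computed alike is the allowance, 1.7 kcal/mol around the barrier at M06-2X/def2-TZVP with the median added: it held in eight of ten or more of these steps. This step's own sum, 63.8 kcal/mol, misses its barrier at ωB97M-V/def2-TZVP by 1.7 kcal/mol: within the allowance; with nothing added the two barriers lie 1.4 kcal/mol apart; this step is one of the 68 steps counted.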